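I start from the bonds in `COC[NH+:4](COC)[BH3-:3].[CH2:2]=[O:6]>>COC[N:4](COC)[BH2:3].[CH3:2][OH:6]`. H4-O6 and H3-C2 form. H4-N4 and B3-H3 break. C2-O6 drops to a single bond. So H4 leaves N4 for O6, and H3 leaves B3 for C2. As drawn, N4 carries a formal positive charge and B3 a formal negative charge. The step drawn here, read from left to right, is a transfer of two hydrogens from an amine borane to a carbonyl group. Two partners have to meet for this: the amine borane `[BH3-][NH+](COC)COC` and the carbonyl partner `C=O`.

Now I ask what I am really after. How high is the barrier of this step? Is it one number? Which kind of energy do I quote, and from which zero do I count? One saddle point, several counts. I will hold the saddle point fixed and change only the way I count.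

I need a convention before any number. Energies are given in electronic energy at ωB97M-V/def2-TZVP//B3LYP-D3(BJ)/def2-SVP in the gas phase, unless something else is named, and a barrier is counted from the separated molecules. My reference value is a barrier in electronic energy above the separated molecules at ωB97M-V/def2-TZVP//B3LYP-D3(BJ)/def2-SVP in the gas phase that comes to 3.7 kcal/mol.

I walk through the kinds of energy, one at a time. Zero-point energy comes in next, with a barrier in electronic energy with zero-point energy above the separated molecules at ωB97M-V/def2-TZVP//B3LYP-D3(BJ)/def2-SVP in the gas phase that comes to 4.5 kcal/mol. Enthalpy gives a barrier in enthalpy above the separated molecules at ωB97M-V/def2-TZVP//B3LYP-D3(BJ)/def2-SVP in the gas phase that comes to 3.3 kcal/mol. Free energy is my next stop, and here I write down a barrier in free energy (harmonic, 1 atm) above the separated molecules at ωB97M-V/def2-TZVP//B3LYP-D3(BJ)/def2-SVP in the gas phase that comes to 15.9 kcal/mol. Stated as a shift, going from electronic energy to free energy (harmonic, 1 atm) at B3LYP-D3(BJ)/def2-SVP in the gas phase raises the barrier, counted from the separated molecules, by 12.2 kcal/mol. The treatment of the low modes comes next, with a barrier in free energy (low modes after Grimme, 1 atm) above the separated molecules at ωB97M-V/def2-TZVP//B3LYP-D3(BJ)/def2-SVP in the gas phase that comes to 16.2 kcal/mol.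

One choice is left in the free energy. The standard state says at which reference each species is counted: a dissolved species stands at unit molar concentration, a gas at unit pressure. The molar scale gives a barrier in free energy (harmonic, 1 M) above the separated molecules at ωB97M-V/def2-TZVP//B3LYP-D3(BJ)/def2-SVP in the gas phase that comes to 14.0 kcal/mol. With the Grimme low modes, that scale carries a barrier in free energy (low modes after Grimme, 1 M) above the separated molecules at ωB97M-V/def2-TZVP//B3LYP-D3(BJ)/def2-SVP in the gas phase that comes to 14.3 kcal/mol.

One question is still open. From where do I count? The separated molecules have been my zero so far. A second zero brings a barrier in electronic energy above the complex of the two partners at ωB97M-V/def2-TZVP//B3LYP-D3(BJ)/def2-SVP in the gas phase that comes to 10.4 kcal/mol. Free energy on the molar scale brings a barrier in free energy (harmonic, 1 M) above the complex of the two partners at ωB97M-V/def2-TZVP//B3LYP-D3(BJ)/def2-SVP in the gas phase that comes to 11.2 kcal/mol.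

Where does the step lead? The step has a reaction energy in electronic energy between the minima at the two ends of the path at B3LYP-D3(BJ)/def2-SVP in the gas phase that comes to -30.8 kcal/mol. The step reaches a reaction energy in electronic energy between the minima at the two ends of the path at ωB97M-V/def2-TZVP//B3LYP-D3(BJ)/def2-SVP in the gas phase that comes to -28.9 kcal/mol.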